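`C[C:6](=[O:4])/[CH:3]=[CH:1]\[O:8][CH:9]=O>>C/[C:6]([O:4][CH:9]=O)=[CH:3]/[CH:1]=[O:8]`

`C[C:6](=[O:4])/[CH:3]=[CH:1]\[O:8][C:9](=O)c1ccncc1>>C/[C:6]([O:4][C:9](=O)c1ccncc1)=[CH:3]/[CH:1]=[O:8]`

Each of the two reactions drawn here, read from left to right, is a 1,5-shift of an acyl group between the two oxygens of an enol ester of a 1,3-dicarbonyl compound.

Both reactants share one chain: C6 carries a methyl group and the carbonyl oxygen O4, C6 is joined to C3, C3 and C1 are linked by a double bond, and C1 carries the oxygen O8. At that double bond, C6 and O8 are drawn on the same side. O8 links the chain to the acyl carbon C9, which bears a carbonyl oxygen of its own. In the hydrogen member and the 4-pyridyl member alike, O4-C9 forms and O8-C9 breaks, so C9 passes from one oxygen of the chain to the other. As drawn, C6-C3 and C1-O8 each rise to a double bond, while O4-C6 and C3-C1 each drop to a single bond. The one group that differs stands on C9: a hydrogen atom in the hydrogen member, a 4-pyridyl ring bonded through a ring carbon in the 4-pyridyl member. C9 gains one bond and loses another, so the changed group sits directly on a reacting atom. Each product is an aldehyde at C1, with O8 as its carbonyl oxygen, and an enol ester at C6, where O4 now carries C9 and its group.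

No structure is optimised anew for the other kind of energy: geometries and harmonic frequencies are those of B3LYP-D3(BJ)/def2-SVP; the level B3LYP-D3(BJ)/def2-SVP and the gas phase apply to every barrier here; no lower barrier is named where the two lie within 1.0 kcal/mol; the two barriers have the same kind of zero: the reactant at its lowest located minimum; the free energies are for 298.15 K, each molecule taken as an ideal gas at 1 atm.

The hydrogen member comes to a barrier of 14.5 kcal/mol in electronic energy, the 4-pyridyl member to one of 18.2 kcal/mol; the gap is 3.7 kcal/mol, and the lower barrier is the hydrogen member's.

For the hydrogen member the barrier in free energy is 15.0 kcal/mol, for the 4-pyridyl member it is 18.1 kcal/mol; the hydrogen member's is the lower by 3.1 kcal/mol.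

From electronic energy to free energy the hydrogen member's barrier moves by +0.5 kcal/mol and the 4-pyridyl member's by -0.1 kcal/mol; the gap, the 4-pyridyl member's barrier less the hydrogen member's, goes from +3.7 kcal/mol to +3.1 kcal/mol: a move of 0.6 kcal/mol.

Taking the counted pairs of the class together, 311 pairs of 235 reactions, barriers move by 0.6 kcal/mol in the median, gaps by 0.4 kcal/mol, each taken without its sign; in eight of ten pairs the gap moves by 0.7 kcal/mol at most; counted over the 175 pairs whose gap is called in electronic energy: the same order in free energy in 148, the other order in none, too close to call in 27; the count takes in this pair too.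

With a further pair of the class in view, the gap in electronic energy carries over to free energy as it is, within 0.7 kcal/mol in eight cases of ten; the barriers themselves move somewhat further: 0.6 kcal/mol in the median against 0.4 kcal/mol, less than twice as far; these numbers leave aside how near the harmonic treatment comes to the truth.

With 0.6 kcal/mol, the move of this pair's gap lies within the allowance of 0.7 kcal/mol; the hydrogen member has the lower barrier in electronic energy and in free energy alike: the order holds.

How often such an estimate holds was counted on some computed cases of the class; for further cases it may hold less often.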